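`FC(F)(F)[N+:10]#[C-:7].CS[c:1]1[n:9][n:4][c:5](SC)[n:8][n:11]1`

Look first at what sits on the reacting atoms, because you can read that straight off the drawing. The six-membered ring runs C1, N9, N4, C5, N8, N11, so C1 and C5 stand across the ring from each other, and each carries a methylthio group. In the other molecule the terminal carbon C7 is joined to N10, and N10 bears the trifluoromethyl group. The step as drawn is `FC(F)(F)[N+:10]#[C-:7].CS[c:1]1[n:9][n:4][c:5](SC)[n:8][n:11]1>>CS[C@@:1]12/[C:7](=[N:10]\C(F)(F)F)[C@@:5](SC)([N:4]=[N:9]1)[N:8]=[N:11]2`.

Which bonds change? C7-C1 forms and C7-C5 forms, so C7 ends up bonded to both ring carbons. N11-N8 rises to a double bond, and N4-N9 rises to a double bond, while C7-N10 drops from a triple to a double bond and the four ring C-N bonds end as single bonds. The step drawn here, read from left to right, is a [4+1] cycloaddition of an isocyanide to a 1,2,4,5-tetrazine.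

How high should the climb be? The forecaster reasoned that the trifluoromethyl group makes C7 a weaker donor than an alkyl isocyanide carbon, so the barrier should be raised. And where should the step end? The forecaster argued that two strong sigma bonds should replace two weak pi interactions. It concluded that the step should be clearly downhill despite the bicyclic cage.

Before any energy, fix the terms: here the level is ωB97M-V/def2-TZVP//B3LYP-D3(BJ)/def2-SVP in the gas phase, energies are told in electronic energy and a barrier is measured from the separated molecules, save where something else is named. The calculation gives a 21.7 kcal/mol barrier at ωB97M-V/def2-TZVP//B3LYP-D3(BJ)/def2-SVP in the gas phase, in electronic energy, above the separated molecules. The blind forecast of 20.0 kcal/mol for the barrier in electronic energy above the separated molecules at ωB97M-V/def2-TZVP//B3LYP-D3(BJ)/def2-SVP in the gas phase came out 1.7 kcal/mol too low, which counts as a hit.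

But from where do you count? Two partners can also meet in a complex, and that gives a second zero. The same saddle point also carries a 25.7 kcal/mol barrier at ωB97M-V/def2-TZVP//B3LYP-D3(BJ)/def2-SVP in the gas phase, in electronic energy, above the complex of the two partners. Counted from the complex of the two partners the barrier in electronic energy at B3LYP-D3(BJ)/def2-SVP in the gas phase is 6.2 kcal/mol higher than counted from the separated molecules. One caution: in a basis of this size each partner borrows the other's basis functions once the two are close, which lowers the complex and the transition state by a few kcal/mol against the separated molecules (basis-set superposition).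

What about the level of theory? Hold the structures fixed and change the method. One set of structures, the saddle point and the minima on both sides as optimised at B3LYP-D3(BJ)/def2-SVP, gives a barrier in electronic energy above the separated molecules in the gas phase of 17.9 kcal/mol at B3LYP-D3(BJ)/def2-SVP, 23.1 kcal/mol at B3LYP/6-31G(d), 16.0 kcal/mol at B3LYP-D3(BJ)/6-31G(d), 13.1 kcal/mol at PBE0-D3(BJ)/def2-SVP and 21.7 kcal/mol at ωB97M-V/def2-TZVP. Now compare each method with the level of the geometry. From B3LYP-D3(BJ)/def2-SVP to B3LYP/6-31G(d)//B3LYP-D3(BJ)/def2-SVP the barrier, counted from the separated molecules, rises by 5.2 kcal/mol; both barriers are in electronic energy in the gas phase. Next, from B3LYP-D3(BJ)/def2-SVP to B3LYP-D3(BJ)/6-31G(d)//B3LYP-D3(BJ)/def2-SVP the barrier, counted from the separated molecules, falls by 1.9 kcal/mol; both barriers are in electronic energy in the gas phase. Finally, from B3LYP-D3(BJ)/def2-SVP to PBE0-D3(BJ)/def2-SVP//B3LYP-D3(BJ)/def2-SVP the barrier, counted from the separated molecules, falls by 4.8 kcal/mol; both barriers are in electronic energy in the gas phase.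

Where does the step lead? The step carries a -6.5 kcal/mol reaction energy at ωB97M-V/def2-TZVP//B3LYP-D3(BJ)/def2-SVP in the gas phase, in electronic energy, between the separate, relaxed molecules of the two sides. The blind forecast of -18.0 kcal/mol for the reaction energy in electronic energy between the separate, relaxed molecules of the two sides at ωB97M-V/def2-TZVP//B3LYP-D3(BJ)/def2-SVP in the gas phase came out 11.5 kcal/mol too low. The path has a -2.6 kcal/mol reaction energy at ωB97M-V/def2-TZVP//B3LYP-D3(BJ)/def2-SVP in the gas phase, in electronic energy, between the minima at the two ends of the path. The path also has a 2.5 kcal/mol reaction energy at B3LYP-D3(BJ)/def2-SVP in the gas phase, in electronic energy, between the minima at the two ends of the path.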